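Let us begin at the board with what is drawn. `CS(=O)(=O)[N:3]=[N+:4]=[N-:8].FC(F)(F)OC[C:6]#[CH:5]>>CS(=O)(=O)[n:3]1[n:4][n:8][c:6](COC(F)(F)F)[cH:5]1` On the azide, N3 carries the methanesulfonyl group directly, N4 stands in the middle, and N8 is the terminal nitrogen with nothing else on it. On the alkyne, C5 is the end carbon and bears a hydrogen. C6 bears a methylene group, and that methylene leads through an oxygen to a trifluoromethyl group. So each partner brings one substituted reacting atom, and the alkyne also brings one that holds only hydrogen. As drawn, from left to right, this step is a 1,3-dipolar cycloaddition of an azide to an alkyne. Two bonds form, N3-C5 and N8-C6. C5-C6 is the triple bond on the left and a ring bond on the right. The product holds a five-membered ring of three nitrogen atoms and two carbon atoms. The sulfonyl group stays on N3 and the methylene group stays on C6.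

The saddle point and the minima on both sides were optimised at B3LYP-D3(BJ)/def2-SVP, and every other level we write up here is a single point on those structures. How high does the saddle point stand? What reaction energy goes with it? And how far do those numbers differ from level to level? We fix the convention now: unless something else is named, an energy here is an electronic energy at B3LYP-D3(BJ)/def2-SVP in the gas phase and a barrier is counted from the separated molecules.

For the climb from the two molecules to the saddle point, the calculation has a barrier of 13.0 kcal/mol above the separated molecules, in electronic energy at B3LYP-D3(BJ)/def2-SVP in the gas phase. For the whole step we write down a -70.2 kcal/mol reaction energy between the separate, relaxed molecules of the two sides, in electronic energy at B3LYP-D3(BJ)/def2-SVP in the gas phase.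

Next on the board is B3LYP/def2-SVP, with the dispersion term taken off. The saddle point now stands at a barrier of 20.9 kcal/mol above the separated molecules, in electronic energy at B3LYP/def2-SVP//B3LYP-D3(BJ)/def2-SVP in the gas phase. Across the step we note a -64.0 kcal/mol reaction energy between the separate, relaxed molecules of the two sides, in electronic energy at B3LYP/def2-SVP//B3LYP-D3(BJ)/def2-SVP in the gas phase. At B3LYP-D3(BJ)/def2-SVP, in electronic energy, the D3(BJ) dispersion term lowers the barrier, counted from the separated molecules, by 7.9 kcal/mol.

Now we keep the basis set and change the name of the method, to ωB97X-D/def2-SVP. On the same structures we read a barrier of 17.7 kcal/mol above the separated molecules, in electronic energy at ωB97X-D/def2-SVP//B3LYP-D3(BJ)/def2-SVP in the gas phase. Beside it goes a -76.7 kcal/mol reaction energy between the separate, relaxed molecules of the two sides, in electronic energy at ωB97X-D/def2-SVP//B3LYP-D3(BJ)/def2-SVP in the gas phase. Set against B3LYP-D3(BJ)/def2-SVP, ωB97X-D/def2-SVP//B3LYP-D3(BJ)/def2-SVP raises the barrier, counted from the separated molecules, by 4.7 kcal/mol; both barriers are in electronic energy in the gas phase.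

The final entry changes both method and basis set. Here the saddle point carries a barrier of 21.9 kcal/mol above the separated molecules, in electronic energy at M06-2X/def2-TZVP//B3LYP-D3(BJ)/def2-SVP in the gas phase. The two sides are separated by a -64.5 kcal/mol reaction energy between the separate, relaxed molecules of the two sides, in electronic energy at M06-2X/def2-TZVP//B3LYP-D3(BJ)/def2-SVP in the gas phase. Set against B3LYP-D3(BJ)/def2-SVP, M06-2X/def2-TZVP//B3LYP-D3(BJ)/def2-SVP raises the barrier, counted from the separated molecules, by 8.9 kcal/mol; both barriers are in electronic energy in the gas phase.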